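A: The bonds to make and break stand in `C[C:3]1=[CH:2][CH2:6][CH:7]=[C:8](c2ccccc2)[CH2:9]1>>C[c:3]1[cH:2][cH:6][cH:7][c:8](-c2ccccc2)[cH:9]1.[H][H]`: H6-C6 and C9-H9 break, and H6-H9 forms. As drawn, from left to right, this step is a loss of dihydrogen from a cyclohexa-1,4-diene to an arene. The six-membered ring carries a methyl group on C3 and a phenyl group on C8, and the hydrogens leave from C6 and C9, with two ring atoms between those carbons on either side.

B: So H6 and H9 start on carbons that share no neighbour. How high is the saddle point of that step? And when somebody quotes the barrier, which number do they mean?

A: Take one convention to begin with. The level is ωB97M-V/def2-TZVP//B3LYP-D3(BJ)/def2-SVP in the gas phase and the energies are given in electronic energy, unless something else is named; a barrier is counted from the minimum at the reactant end of the path. The step then faces a 49.9 kcal/mol barrier in electronic energy above the minimum at the reactant end of the path at ωB97M-V/def2-TZVP//B3LYP-D3(BJ)/def2-SVP in the gas phase.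

B: That is the bare electronic energy. What comes next?

A: Next is the vibrational term. Zero-point energy is the vibrational energy that a molecule retains even in its lowest state. With it included, the step faces a 45.3 kcal/mol barrier in electronic energy with zero-point energy above the minimum at the reactant end of the path at ωB97M-V/def2-TZVP//B3LYP-D3(BJ)/def2-SVP in the gas phase. Going from electronic energy to electronic energy with zero-point energy at B3LYP-D3(BJ)/def2-SVP in the gas phase lowers the barrier, counted from the minimum at the reactant end of the path, by 4.6 kcal/mol.

B: And enthalpy?

A: The calculation has a 44.9 kcal/mol barrier in enthalpy above the minimum at the reactant end of the path at ωB97M-V/def2-TZVP//B3LYP-D3(BJ)/def2-SVP in the gas phase. Going from electronic energy to enthalpy at B3LYP-D3(BJ)/def2-SVP in the gas phase lowers the barrier, counted from the minimum at the reactant end of the path, by 5.0 kcal/mol.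

B: Free energy?

A: The harmonic treatment brings a 45.9 kcal/mol barrier in free energy (harmonic, 1 atm) above the minimum at the reactant end of the path at ωB97M-V/def2-TZVP//B3LYP-D3(BJ)/def2-SVP in the gas phase. Going from electronic energy to free energy (harmonic, 1 atm) at B3LYP-D3(BJ)/def2-SVP in the gas phase lowers the barrier, counted from the minimum at the reactant end of the path, by 4.0 kcal/mol.

B: What happens when the low modes are handled differently?

A: That treatment gives a 45.7 kcal/mol barrier in free energy (low modes after Grimme, 1 atm) above the minimum at the reactant end of the path at ωB97M-V/def2-TZVP//B3LYP-D3(BJ)/def2-SVP in the gas phase.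

B: And the standard state?

A: On the other standard state, the harmonic treatment gives a 45.9 kcal/mol barrier in free energy (harmonic, 1 M) above the minimum at the reactant end of the path at ωB97M-V/def2-TZVP//B3LYP-D3(BJ)/def2-SVP in the gas phase, and the low-mode treatment gives a 45.7 kcal/mol barrier in free energy (low modes after Grimme, 1 M) above the minimum at the reactant end of the path at ωB97M-V/def2-TZVP//B3LYP-D3(BJ)/def2-SVP in the gas phase.

B: All of these rest on one set of geometries. What do other levels make of the same structures?

A: Keeping the structures of the saddle point and of the minima on both sides as B3LYP-D3(BJ)/def2-SVP gave them, the barrier in electronic energy above the minimum at the reactant end of the path in the gas phase is 46.4 kcal/mol at B3LYP-D3(BJ)/def2-SVP, 50.9 kcal/mol at M06-2X/def2-TZVP, 46.5 kcal/mol at PBE0-D3(BJ)/def2-SVP, 51.6 kcal/mol at ωB97X-D/def2-TZVP and 49.9 kcal/mol at ωB97M-V/def2-TZVP.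

B: How does each stand against the level that produced the geometries?

A: Set against B3LYP-D3(BJ)/def2-SVP, M06-2X/def2-TZVP//B3LYP-D3(BJ)/def2-SVP raises the barrier, counted from the minimum at the reactant end of the path, by 4.5 kcal/mol, both in electronic energy in the gas phase. Set against B3LYP-D3(BJ)/def2-SVP, ωB97X-D/def2-TZVP//B3LYP-D3(BJ)/def2-SVP raises the barrier, counted from the minimum at the reactant end of the path, by 5.2 kcal/mol, both in electronic energy in the gas phase. Set against B3LYP-D3(BJ)/def2-SVP, PBE0-D3(BJ)/def2-SVP//B3LYP-D3(BJ)/def2-SVP moves the barrier, counted from the minimum at the reactant end of the path, by 0.1 kcal/mol, which counts as about the same, both in electronic energy in the gas phase.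

B: Where does the step lead, once H6 and H9 have left the ring?

A: The path ends with a reaction energy in electronic energy between the minima at the two ends of the path at ωB97M-V/def2-TZVP//B3LYP-D3(BJ)/def2-SVP in the gas phase that comes to 0.5 kcal/mol. The same path shows a reaction energy in electronic energy between the minima at the two ends of the path at B3LYP-D3(BJ)/def2-SVP in the gas phase that comes to -1.7 kcal/mol.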